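Could you walk me through this step, `c1(F)cc(cc(F)c1C(=O)c1n[c:8](ncc1)[Cl:9])F.c1[n-:1]ccc1>>c1(cc(cc(F)c1C(=O)c1n[c:8](-[n:1]2cccc2)ncc1)F)F.[Cl-:9]`: how high is its barrier, and what does its transition state look like?

On seeing the structures, the forecaster reasoned that C8 should be strongly electrophilic between its two ring nitrogens. It expected those nitrogens to stabilise the negative charge on the attacked ring. The forecaster thought the ketone group on that ring would pull further density from it and, mistakenly, that the ketone would share the charge through its carbonyl group, which is meta to C8 and so cannot take up that charge by conjugation. In the forecaster's view, all of this should lower the barrier. The forecaster judged the pyrrolide to be a moderate nucleophile. It reasoned that the binding of the anion to the substrate would count in the reference, so the barrier should be a real climb. Some energy would also have to be paid to disturb the pyrimidine ring. Chloride was thought to be a good leaving group, so any addition intermediate should be shallow or absent. The forecaster pictured a single transition state leaning early. It expected the incoming bond C8-N1 to be long there and the leaving bond C8-Cl9 to be only moderately stretched. It guessed a figure for the barrier and a length for each of these bonds.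

Now look at the drawing itself. The pyrrolide bears its negative charge on N1, and the substrate carries Cl9 on C8. The bond C8-N1 forms and the bond C8-Cl9 breaks.

The drawing shows an attack of an anionic nucleophile on an aromatic carbon that carries a halogen.

Both geometries and energies were taken from a neural network potential named OrbMol v2.

Gas-phase electronic energy is meant, counted from the complex of both partners, unless said otherwise.

Take the height of the step next. The calculation gives the step a 9.0 kcal/mol barrier. The blind forecast of 9.0 kcal/mol for the barrier turned out right to the printed digit. Beside it stands a reaction energy of -39.5 kcal/mol, from start to end of the path, the products staying together as one complex. A single initial conformer lies behind the barrier.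

Now the bonds themselves, and a note on terms comes in here. GFN2-xTB supplied the Wiberg bond orders and the charges.

Take N1 of the pyrrolide. The optimised product has C8-N1 measuring 1.41 Å at the product end of the path. At the transition state the computation shows a C8-N1 distance of 2.19 Å in the transition state. The forecast of 1.95 Å for C8-N1 proved 0.24 Å too short. In that same picture the optimised structure carries a bond order of 0.27 for C8-N1.

Now the chlorine. The saddle point has a bond order of 0.94 for C8-Cl9. The reactant has a C8-Cl9 length of 1.75 Å at the reactant end of the path, and the saddle point has C8-Cl9 at 1.75 Å in the transition structure. The forecast of 1.90 Å for C8-Cl9 turned out 0.15 Å too long. The potential approximates ωB97M-V/def2-TZVPD. To agree with DFT on steps of this kind, the energy of the saddle point was lowered by three tenths of a kcal/mol.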